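The forecaster was shown the drawn reaction and told which bonds change; the energies, lengths and charges of the calculation stayed hidden from it. The step as drawn is `CS[C:1]([O:8][CH2:4][C:6](C#N)=[CH2:9])=[S:5]>>CS[C:1](=[O:8])[S:5][CH2:9][C:6](C#N)=[CH2:4]`. As drawn, from left to right, this step is a concerted [3,3] rearrangement of an O-allylic thiono compound to the S-allylic thiolo compound. In the reactant C1 bears the methylthio group, a double bond to S5 and a single bond to O8. O8 is joined to the methylene carbon C4, and C4 is joined to C6. C6 bears the cyano group and a double bond to the methylene end C9. In the product S5 is joined to C9, and C1 bears a double bond to O8. S5-C9 forms and O8-C4 breaks. C1-O8 rises to a double bond and S5-C1 drops to a single bond. C6-C9 drops to a single bond and C4-C6 rises to a double bond.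

The forecaster thought that the step would trade a carbon-sulfur double bond for a carbon-oxygen double bond. It reasoned that a carbonyl should be a much stronger pi bond than a thiocarbonyl. It concluded that the step should release energy. The forecaster argued that a step of this kind should have an early transition state. It expected the breaking O8-C4 bond to be only moderately stretched at the saddle point. It reasoned that a large and polarizable sulfur would keep the S5-C9 contact long even there. The forecaster reasoned that the cyano group on C6 would make C9 somewhat electrophilic. It expected this to ease the attack of the soft sulfur on C9. The forecaster judged that mild heating should suffice for this kind of step, and it inferred a barrier to match.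

Now the calculation. The reacting atoms form a ring of six atoms at the saddle point, and this ring is a chair. The optimised structure has a single imaginary frequency of 490i cm-1. Along the path the bonds change in one stage. Of the stretching of the two forming and breaking bonds in the imaginary mode, O8-C4 makes up 81%. The forming bond ends the path with an S5-C9 distance of 1.84 Å at the product end of the path and shows an S5-C9 distance of 2.44 Å at the transition state. The forecast of 2.55 Å for S5-C9 is 0.11 Å longer than the calculated value and counts as a hit. The breaking bond starts from an O8-C4 distance of 1.43 Å at the reactant end of the path and comes to an O8-C4 distance of 1.84 Å at the transition state. The forecast of 2.02 Å for O8-C4 is 0.18 Å longer than the calculated value.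

The next question concerns the electrons in these bonds. By bond order is meant the Wiberg bond order in the IAO basis, by charge the IAO charge, at B3LYP-D3(BJ)/def2-SVP. The two bonds named in the drawing show a bond order of 0.40 for S5-C9 at the transition state and a bond order of 0.46 for O8-C4. Around C1 the computed structure has a bond order of 1.39 for C1-O8 and a bond order of 1.34 for S5-C1. Around C6 it has a bond order of 1.30 for C4-C6 and a bond order of 1.44 for C6-C9. S5-C9 has covered 41% of the way to its product bond order. O8-C4 has covered 49% of the way to its product bond order. On average the two forming and breaking bonds stand at 45% of their change in bond order. The blind forecast that the transition state would be early does not hold: the transition state is central.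

The two heteroatoms of the ring come next. S5 carries -0.20 e on S5 at the reactant end of the path and -0.10 e on S5 at the transition state. O8 carries -0.29 e on O8 at the reactant end of the path and -0.37 e on O8 at the transition state.

That leaves the energy of the step. Barriers are counted from the minimum at the reactant end of the path; unless something else is named they are given in electronic energy, in the gas phase, at ωB97M-V/def2-TZVP//B3LYP-D3(BJ)/def2-SVP. For the step as a whole the calculation has a reaction energy of -13.3 kcal/mol in electronic energy between the minima at the two ends of the path at ωB97M-V/def2-TZVP//B3LYP-D3(BJ)/def2-SVP in the gas phase. How far does a surrounding continuum move the barrier? Going from the gas phase to the SMD (solvation model based on density) continuum model of acetonitrile at B3LYP-D3(BJ)/def2-SVP, in electronic energy, lowers the barrier, counted from the reactant at its lowest located minimum, by 3.0 kcal/mol. Going from the gas phase to the SMD (solvation model based on density) continuum model of toluene at B3LYP-D3(BJ)/def2-SVP, in electronic energy, lowers the barrier, counted from the reactant at its lowest located minimum, by 1.5 kcal/mol. The climb itself remains to be stated. With the saddle point and the minima on both sides kept as optimised at B3LYP-D3(BJ)/def2-SVP, the barrier in electronic energy above the minimum at the reactant end of the path in the gas phase comes to 26.5 kcal/mol at B3LYP-D3(BJ)/def2-SVP, 27.3 kcal/mol at B3LYP/6-31G(d), 24.8 kcal/mol at B3LYP-D3(BJ)/def2-TZVP, 28.4 kcal/mol at PBE0-D3(BJ)/def2-SVP and 30.4 kcal/mol at ωB97M-V/def2-TZVP. The blind forecast of 25.0 kcal/mol for the barrier in electronic energy above the minimum at the reactant end of the path at ωB97M-V/def2-TZVP//B3LYP-D3(BJ)/def2-SVP in the gas phase lies 5.4 kcal/mol under the calculated value.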